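`CC(C)(C)[C:2]([O:4][CH2:9][CH:8]=[CH2:1])=[S:5]`

A tert-butyl group sits on C2, the carbon that carries O4 and S5, in the step drawn as `CC(C)(C)[C:2]([O:4][CH2:9][CH:8]=[CH2:1])=[S:5]>>CC(C)(C)[C:2](=[O:4])[S:5][CH2:1][CH:8]=[CH2:9]`. As drawn, from left to right, this step is a [3,3] rearrangement of an O-allylic thiono compound to the S-allylic thiolo compound, drawn as one step. On the left stands the thiono compound `[CH2:1]=[CH:8][CH2:9][O:4][C:2](=[S:5])C(C)(C)C`: C2 is double-bonded to S5 and single-bonded to O4, and O4 carries an allyl group through its methylene carbon C9. Within that allyl group, C9 is joined by a single bond to C8, which bears one hydrogen, and C8 is double-bonded to the terminal methylene carbon C1. The atoms S5, C2, O4, C9, C8 and C1 make an open chain of six, with a double bond at each end. On the right stands the thiolo compound `[CH2:9]=[CH:8][CH2:1][S:5][C:2](=[O:4])C(C)(C)C`, whose allyl group is held on S5 through C1. Both ends of the allyl group carry two hydrogens, and the labels tell C1 from C9. S5-C1 is the new bond on the product side, and O4-C9 is gone. C2-O4 rises to a double bond, and S5-C2 drops to a single bond. Within the allyl group, C9-C8 rises to a double bond, and C8-C1 drops to a single bond. The geometries come from B3LYP-D3(BJ)/def2-SVP and stay the same at both levels; the comparison is of electronic energies in the gas phase; reaction energies are differences between the reactant and the product, each at its lowest located minimum. The reaction energy of this step is -12.3 kcal/mol at B3LYP-D3(BJ)/def2-SVP, -13.5 kcal/mol at ωB97M-V/def2-TZVP: the reaction energy shifts by -1.2 kcal/mol. Within the class, over 344 counted steps, shifts run from -1.9 kcal/mol to -0.8 kcal/mol in eight cases of ten, with a median of -1.3 kcal/mol; among those counted, this step lies inside that span. On a further step of the class, take 1.3 kcal/mol off its reaction energy at B3LYP-D3(BJ)/def2-SVP to estimate the one at ωB97M-V/def2-TZVP, give or take 0.6 kcal/mol, as far as that span reaches from the median; what the margin covers is the shift's spread among the counted steps, not the error of either level. Applied to this step, the rule turns -12.3 kcal/mol into -13.6 kcal/mol (less 1.3 kcal/mol), against -13.5 kcal/mol at ωB97M-V/def2-TZVP; 0.1 kcal/mol apart, inside the margin.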